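Before any number, a sceptic asks what the drawings alone can settle. The ketene `O=[C:5]=[C:9](F)F` has C5 as its carbonyl carbon, doubly bonded to oxygen and to C9, and C9 bears the two fluorine atoms. The alkyne `COC(=O)CC[C:1]#[CH:3]` has its triple bond C1-C3 at the end of a chain: C3 carries a hydrogen, and C1 carries the two methylene groups that lead to the methyl ester group. Nothing in these drawings says how the two molecules pair up. Two carbons of the ketene have to meet two carbons of the alkyne, and there are two ways of doing that.

In one way, the unsubstituted carbon goes to the carbonyl carbon: `O=[C:5]=[C:9](F)F.COC(=O)CC[C:1]#[CH:3]>>COC(=O)CC[C:1]1=[CH:3][C:5](=O)[C:9]1(F)F`. Here C5-C3 and C9-C1 form, and the product is `COC(=O)CCC1=CC(=O)C1(F)F`. In the other way, the substituted carbon goes to the carbonyl carbon: `O=[C:5]=[C:9](F)F.COC(=O)CC[C:1]#[CH:3]>>COC(=O)CC[C:1]1=[CH:3][C:9](F)(F)[C:5]1=O`. Here C5-C1 and C9-C3 form, and the product is `COC(=O)CC[C:1]1=[CH:3][C:9](F)(F)[C:5]1=O`. Each product as drawn holds a four-membered ring. On both paths C9-C5 drops to a single bond and C3-C1 drops to a double bond. The two products differ in one respect: whether the ring carbon bearing the chain is joined to the carbon with the fluorines or to the carbonyl carbon.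

Three things have to be known, then. How high is the barrier on each path? How far have the bonds come at each transition state? Do the two products differ in energy? A reading is worth little until its measure is named, and for what comes next, the bond orders are of Wiberg's kind, in the IAO basis and the charges are IAO charges, at B3LYP-D3(BJ)/def2-SVP. Where does the transition state stand along each path? In the calculation, the transition state is early in both paths.

Heights come next, and for them energies are given in electronic energy at ωB97M-V/def2-TZVP//B3LYP-D3(BJ)/def2-SVP in the gas phase and a barrier is counted from the separated molecules, unless something else is named. Both paths start from the same separated ketene and alkyne. How high, then, is each barrier? Going from the substituted carbon to carbonyl carbon path to the unsubstituted carbon to carbonyl carbon path lowers the barrier in electronic energy above the separated molecules at ωB97M-V/def2-TZVP//B3LYP-D3(BJ)/def2-SVP in the gas phase by 3.8 kcal/mol, from 8.8 kcal/mol to 5.0 kcal/mol. As for the fork itself, the unsubstituted carbon to carbonyl carbon path is favoured over the substituted carbon to carbonyl carbon path, of the paths computed.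

That leaves the transition states to inspect. What do they share? The two paths are about the same in the mean share of their change in bond order that the two forming bonds have made, the charge on C9 and the charge on C5, all at the transition state. Where do they part, then? One place to look is the timing of the two new bonds. How evenly are they made on each path? Computed for both, the synchronicity at the transition state of the unsubstituted carbon to carbonyl carbon path, 0.36, is smaller than that at the transition state of the substituted carbon to carbonyl carbon path, 0.45. Which new bond has come further? At the transition state of the unsubstituted carbon to carbonyl carbon path, C5-C3 is further along than C9-C1. For the other pairing, at the transition state of the substituted carbon to carbonyl carbon path, C5-C1 is further along than C9-C3.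

What charges do the two alkyne carbons carry at these transition states? One optimised structure has -0.19 e on C3 at the transition state of the unsubstituted carbon to carbonyl carbon path and 0.09 e on C1. The other has -0.14 e on C3 at the transition state of the substituted carbon to carbonyl carbon path and 0.02 e on C1.

Does the energy of the products separate the two paths? The reaction energy in electronic energy between the separate, relaxed molecules of the two sides at ωB97M-V/def2-TZVP//B3LYP-D3(BJ)/def2-SVP in the gas phase on the substituted carbon to carbonyl carbon path, -74.0 kcal/mol, and that on the unsubstituted carbon to carbonyl carbon path, -74.6 kcal/mol, are about the same. And how far does the gap hang on the method? The barrier in electronic energy above the separated molecules at B3LYP-D3(BJ)/def2-SVP in the gas phase on the substituted carbon to carbonyl carbon path, 4.2 kcal/mol, is higher than that on the unsubstituted carbon to carbonyl carbon path, -0.5 kcal/mol.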